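`COC(=O)C[C:5]1=[CH:6][CH:4]=[CH:8][C:9](C)(C)[S:7]1>>COC(=O)C[C:5](/[CH:6]=[CH:4]\[CH:8]=[C:9](C)C)=[S:7]`

`CCO[C:5]1=[CH:6][CH:4]=[CH:8][C:9](C)(C)[S:7]1>>CCO[C:5](/[CH:6]=[CH:4]\[CH:8]=[C:9](C)C)=[S:7]`

Taken from left to right as drawn, the one reaction is a six-electron ring opening of a 2H-thiopyran, in which the bond from sulfur to the saturated ring carbon breaks, to an open-chain thiocarbonyl compound with a cis middle double bond and so is the other.

One swap separates the two reactions, and it is the group on C5: the (methoxycarbonyl)methyl member has a (methoxycarbonyl)methyl group there, bound to C5 through its methylene carbon, and the ethoxy member has an ethoxy group, bound to C5 through its oxygen. In both members, the left-hand side is a six-membered ring of S7, C5, C6, C4, C8 and C9, with C9 as the saturated ring carbon. Right-hand side: an open chain with the atoms in the order S7, C5, C6, C4, C8, C9. The S7-C9 bond is gone on the right, and that is what opens the ring. S7-C5, C4-C6 and C9-C8 are single on the left and double on the right. C6-C5 and C8-C4 are double on the left and single on the right. Note for later: the changed group sits directly on an atom whose bonds change, on both sides. On the left, C5 is a ring carbon joined to S7, the atom whose bond to C9 breaks. On the right, C5 is the thiocarbonyl carbon, double-bonded to S7.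

Right-hand side less left-hand side, taken between the reactant and the product, each at its lowest located minimum: that is either member's reaction energy; the structures of reactants and products were optimised once, at B3LYP-D3(BJ)/def2-SVP, and both levels use them; lower means more negative or less positive, and a lower member is named only where the two differ by more than 1.0 kcal/mol; what is compared throughout is the electronic reaction energy in the gas phase.

The reaction energies at B3LYP-D3(BJ)/def2-SVP are 13.1 kcal/mol (the (methoxycarbonyl)methyl member) and -1.3 kcal/mol (the ethoxy member); the two differ by 14.4 kcal/mol, with the ethoxy member the lower.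

The (methoxycarbonyl)methyl member's reaction energy at B3LYP-D3(BJ)/def2-TZVP amounts to 12.6 kcal/mol, the ethoxy member's to -0.9 kcal/mol; the difference comes to 13.5 kcal/mol, and the lower value belongs to the ethoxy member.

Subtracting the (methoxycarbonyl)methyl member's reaction energy from the ethoxy member's gives the energy of a formal exchange: the ethoxy member's reaction forwards, the (methoxycarbonyl)methyl member's backwards.

Between B3LYP-D3(BJ)/def2-SVP and B3LYP-D3(BJ)/def2-TZVP the shifts in reaction energy are -0.5 kcal/mol for the (methoxycarbonyl)methyl member, +0.4 kcal/mol for the ethoxy member; with its sign, the difference is -14.4 kcal/mol before and -13.5 kcal/mol after the change, 0.9 kcal/mol apart.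

Within the class (263 counted pairs from 242 reactions), signs aside, the median is 0.6 kcal/mol for a reaction energy's shift and 0.4 kcal/mol for a difference's change, and 0.7 kcal/mol bounds the change in eight pairs out of ten; a lower member is named at B3LYP-D3(BJ)/def2-SVP in 222 pairs; at B3LYP-D3(BJ)/def2-TZVP that member stays lower in 216, gives way in none, and the call is too close in 6; this pair was itself counted.

On a further pair from this class, estimate the difference at B3LYP-D3(BJ)/def2-TZVP by the one at B3LYP-D3(BJ)/def2-SVP; eight times out of ten the two lie within 0.7 kcal/mol; of the 222 ranked pairs the ranking survives in 216; single reaction energies are shifted more, but less than twice as much: 0.6 kcal/mol against 0.4 kcal/mol in the median; agreement between the two settings is counted; the accuracy of either level is a separate matter.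

Held against that rule, this pair's difference changes by 0.9 kcal/mol, outside the rule's 0.7 kcal/mol; and the ethoxy member keeps the lower reaction energy from B3LYP-D3(BJ)/def2-SVP to B3LYP-D3(BJ)/def2-TZVP.

How often such an estimate holds was counted on some computed cases of the class; for further cases it may hold less often.

The reaction energies are better taken from ωB97M-V/def2-TZVP, which on the same geometries gives +20.2 kcal/mol for the (methoxycarbonyl)methyl member and +5.5 kcal/mol for the ethoxy member. In electronic energy the step for the ethoxy member is therefore uphill, not downhill.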